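Which carbon of the triple bond ends up carrying the sulfur when these two molecules react?

Good question, and we can take it slowly, starting from the drawings. The alkyne is `C[C:7]#[CH:8]`. C7 carries the methyl group, and C8 carries a hydrogen, so the two ends of the triple bond are different. Its partner is `CCC[S:5][OH:6]`. Here S5 holds the propyl group on one side and O6 on the other, and O6 holds H6. Sulfur has to join one alkyne carbon, and H6 has to leave oxygen for the other one. That gives us a fork with two branches.

One branch is drawn as `C[C:7]#[CH:8].CCC[S:5][OH:6]>>CCC[S@:5]([C:7](C)=[CH2:8])=[O:6]`. S5 bonds to C7, the carbon with the methyl group, and H6 goes to C8. The new bonds are C7-S5 and C8-H6, the bond lost is O6-H6, and the product is `C=C(C)[S@](=O)CCC`, with sulfur and the methyl group on one carbon.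

The other branch is `C[C:7]#[CH:8].CCC[S:5][OH:6]>>CCC[S@@:5](/[CH:8]=[CH:7]/C)=[O:6]`. Now the two alkyne carbons swap their roles. S5 bonds to C8, the carbon with the hydrogen, and H6 goes to C7. The new bonds are C8-S5 and C7-H6, O6-H6 is again the bond lost, and the product is `C/[CH:7]=[CH:8]/[S@@:5](=[O:6])CCC`, with sulfur and the methyl group on different carbons. In both products C7-C8 is drawn as a double bond, and O6 stays on S5 as a doubly bonded oxygen.

You can now see three questions to ask. How far have the bonds come at each transition state? How high is each barrier? And what tells the two transition states apart?

A word on the scale for the bonds: the bond orders are of Wiberg's kind, in the IAO basis and the charges are IAO charges, at B3LYP-D3(BJ)/def2-SVP. Take the path that puts sulfur on C7. There, C7-S5 has covered 44% of the way to its product bond order at the transition state of the sulfur at more substituted carbon path, and C8-H6 has covered 39% of the way to its product bond order. The hydrogen in transit sits between two atoms. Both of its bonds deserve a look: at the transition state of the sulfur at more substituted carbon path, O6-H6 and C8-H6 are about equally far along.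

Now take the path that puts sulfur on C8. There, C8-S5 has covered 47% of the way to its product bond order at the transition state of the sulfur at less substituted carbon path, and C7-H6 has covered 36% of the way to its product bond order. Once more we look at both bonds of the hydrogen: at the transition state of the sulfur at less substituted carbon path, O6-H6 and C7-H6 are about equally far along. As for where each saddle point stands along its path, the transition state is central in both paths. On the oxygen side of the hydrogen transfer, the two paths are about the same in the share of its change in bond order that O6-H6 has made, the charge on O6 and the charge on H6, all at the transition state.

Now for the energies: what follows is electronic energy at ωB97M-V/def2-TZVP on geometries from B3LYP-D3(BJ)/def2-SVP in the gas phase, with each barrier counted from the separated molecules, wherever nothing else is named. Both paths begin from the same two molecules, so their barriers can be set directly side by side. From the sulfur at more substituted carbon path to the sulfur at less substituted carbon path the barrier in electronic energy above the separated molecules at ωB97M-V/def2-TZVP//B3LYP-D3(BJ)/def2-SVP in the gas phase goes up by 3.2 kcal/mol, from 14.0 kcal/mol to 17.2 kcal/mol. Between the two, the sulfur at more substituted carbon path is favoured over the sulfur at less substituted carbon path, of the paths computed.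

Does the gap already appear in the products? For the two ends of the paths, the reaction energy in electronic energy between the separate, relaxed molecules of the two sides at ωB97M-V/def2-TZVP//B3LYP-D3(BJ)/def2-SVP in the gas phase on the sulfur at more substituted carbon path, -29.9 kcal/mol, and that on the sulfur at less substituted carbon path, -29.7 kcal/mol, are about the same.

What, then, can we see at the transition states themselves? Look at the two alkyne carbons. On the path to C7, the carbon taking up sulfur comes as C7 with a charge of -0.01 e at the transition state of the sulfur at more substituted carbon path, and the carbon taking up H6 as C8 with a charge of -0.36 e. On the path to C8, the carbon taking up sulfur comes as C8 with a charge of -0.23 e at the transition state of the sulfur at less substituted carbon path, and the carbon taking up H6 as C7 with a charge of -0.16 e. And the sulfur atom? For S5, the charge on S5 at the transition state of the sulfur at more substituted carbon path, 0.59 e, is more negative than that at the transition state of the sulfur at less substituted carbon path, 0.62 e.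

The same two transition states can be read one more way, and you can hold this beside the gap we met above: the barrier in electronic energy above the separated molecules at B3LYP-D3(BJ)/def2-SVP in the gas phase on the sulfur at less substituted carbon path, 11.8 kcal/mol, is higher than that on the sulfur at more substituted carbon path, 8.4 kcal/mol.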